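`O=[C:2]1[O:3][C@@H:7]2[CH:4]=[CH:8][C@@:9]1(Cl)[C:11](c1ccccn1)=[CH:10]2>>O=[C:2]=[O:3].Cl[c:9]1[cH:8][cH:4][cH:7][cH:10][c:11]1-c1ccccn1`

`CC(C)(C)[C:11]1=[CH:10][C@@H:7]2[O:3][C:2](=O)[C@@:9]1(Cl)[CH:8]=[CH:4]2>>O=[C:2]=[O:3].CC(C)(C)[c:11]1[c:9](Cl)[cH:8][cH:4][cH:7][cH:10]1`

The pair shown is made of two reactions of a single class: from left to right as drawn, a retro-Diels-Alder loss of carbon dioxide from the bicyclic adduct of a 2-pyrone and an alkyne each time.

In the 2-pyridyl member and the tert-butyl member alike, the left-hand side is one bicyclic molecule: the bridgeheads C7 and C9 are linked by three bridges of two atoms each, namely O3-C2, with a carbonyl oxygen on C2, the double bond C8-C4 and the double bond C11-C10, and C9 carries chlorine. The right-hand side of each reaction is two molecules: carbon dioxide, made up of C2, O3 and the carbonyl oxygen, and a benzene ring of C9, C8, C4, C7, C10 and C11, with chlorine on C9. The bonds C9-C2 and C7-O3 are gone on the right-hand side. O3-C2 rises to a double bond. C9-C8, C9-C11, C4-C7 and C7-C10 gain double-bond character as bonds of the benzene ring; C8-C4 and C11-C10, drawn double on the left-hand side, are bonds of that ring as well. The one group that is changed stands on C11: a pyridine ring, joined through the carbon next to its nitrogen, in the 2-pyridyl member, and a tert-butyl group, joined through its quaternary carbon, in the tert-butyl member. On the left-hand side, C11 is next to C9, an end of the broken bond C9-C2, and is linked through C10 to C7, an end of the broken bond C7-O3. On the right-hand side, the group stands on the benzene ring next to the chlorine-bearing C9.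

The same structures, those optimised at B3LYP-D3(BJ)/def2-SVP, are used at both levels; two reaction energies within 1.0 kcal/mol of each other are too close to call; otherwise the more negative one is named as the lower; what is compared throughout is the electronic reaction energy in the gas phase; both reaction energies are defined alike: the difference between the separate, relaxed molecules of the two sides, with the left-hand side subtracted.

At B3LYP-D3(BJ)/def2-SVP the 2-pyridyl member shows a reaction energy of -52.0 kcal/mol, the tert-butyl member one of -49.1 kcal/mol: a difference of 2.9 kcal/mol, and the 2-pyridyl member lies lower.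

At B3LYP-D3(BJ)/def2-TZVP the reaction energy of the 2-pyridyl member is -57.5 kcal/mol and that of the tert-butyl member -54.9 kcal/mol; the difference comes to 2.6 kcal/mol, and the lower value belongs to the 2-pyridyl member.

The tert-butyl member's reaction energy less the 2-pyridyl member's equals the energy of an exchange on paper, in which the tert-butyl member's reaction runs forwards and the 2-pyridyl member's backwards.

The shifts from B3LYP-D3(BJ)/def2-SVP to B3LYP-D3(BJ)/def2-TZVP are -5.5 kcal/mol (the 2-pyridyl member) and -5.8 kcal/mol (the tert-butyl member); that takes the difference from +2.9 kcal/mol to +2.6 kcal/mol: a change of 0.3 kcal/mol.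

From 245 reactions of this class 326 pairs were formed and counted: one reaction energy shifts by 5.4 kcal/mol and a pair's difference by 0.3 kcal/mol (median sizes); in eight pairs out of ten the difference changes by 0.5 kcal/mol at most; of 247 pairs with a lower member at B3LYP-D3(BJ)/def2-SVP, that member is still the lower at B3LYP-D3(BJ)/def2-TZVP in 228, the other one in none, and the call is too close in 19; this pair is part of that count.

In the case of one more pair from this class, estimate the difference at B3LYP-D3(BJ)/def2-TZVP by the one at B3LYP-D3(BJ)/def2-SVP; eight times out of ten the two lie within 0.5 kcal/mol; the lower member stays the lower in 228 of 247 pairs that can be ranked; the 0.3 kcal/mol of a difference compares with 5.4 kcal/mol for a reaction energy on its own: at least double; whether either level is right in itself, these counts do not say.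

The rule, applied to this pair, misses by 0.3 kcal/mol, within the 0.5 kcal/mol allowed; at B3LYP-D3(BJ)/def2-SVP as at B3LYP-D3(BJ)/def2-TZVP, the lower reaction energy belongs to the 2-pyridyl member.

How often such an estimate holds was counted on some computed cases of the class; for further cases it may hold less often.

B3LYP-D3(BJ)/def2-TZVP puts the reaction energies too low: on the same geometries ωB97M-V/def2-TZVP gives -48.0 kcal/mol for the 2-pyridyl member and -45.1 kcal/mol for the tert-butyl member.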